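Look first at what sits on the reacting atoms. In `C[C:6](C)=[CH:3]c1ccncc1` the double bond joins C6 and C3. C6 carries two methyl groups, and C3 carries one hydrogen and the pyridine ring. In `[CH:7]#[N+:4][S-:2]` you have a chain of three atoms: C7 with its hydrogen at one end, N4 in the middle and S2 at the other end, with a positive formal charge on N4 and a negative one on S2.

What can the two partners do? Each end of the chain has to find one end of the double bond, and you can pair them in two ways. Both pairings give a five-membered ring. On the path called methyl-bearing carbon at carbon, C7-C6 forms and S2-C3 forms, as you can see in `[CH:7]#[N+:4][S-:2].C[C:6](C)=[CH:3]c1ccncc1>>C[C:6]1(C)[CH:7]=[N:4][S:2][C@H:3]1c1ccncc1`. On the path called methyl-bearing carbon at sulfur, C7-C3 forms and S2-C6 forms, as in `[CH:7]#[N+:4][S-:2].C[C:6](C)=[CH:3]c1ccncc1>>C[C:6]1(C)[S:2][N:4]=[CH:7][C@@H:3]1c1ccncc1`. C6-C3 drops to a single bond and C7-N4 drops from a triple to a double bond on both paths. The products differ in the neighbours of S2: in `C[C:6]1(C)[CH:7]=[N:4][S:2][C@H:3]1c1ccncc1` it is bonded to C3, which keeps the pyridine ring, and in `C[C:6]1(C)[S:2][N:4]=[CH:7][C@@H:3]1c1ccncc1` it is bonded to C6, which keeps both methyl groups.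

What would you expect from the structures alone? The forecaster reasoned that the two methyl groups on C6 would obstruct a bond from C7. It reasoned that C3 would be the open end for that carbon. The forecaster thought that S2 would form a long bond and would tolerate the neighbouring methyl groups. The two methyl groups should also stabilize positive character developing on C6 as the sulfur approached. The forecaster judged that the pyridine ring would do little for the other pairing, with its carbon bonding to S2. The forecaster expected that the methyl-bearing carbon at sulfur path would have the lower barrier. It guessed a size for the gap as well.

The level is ωB97M-V/def2-TZVP//B3LYP-D3(BJ)/def2-SVP in the gas phase and the energies are given in electronic energy, unless something else is named; a barrier is counted from the separated molecules. On the ordering of the two paths: the blind forecast that the methyl-bearing carbon at sulfur path would have the lower barrier holds: the barrier in electronic energy above the separated molecules at ωB97M-V/def2-TZVP//B3LYP-D3(BJ)/def2-SVP in the gas phase on the methyl-bearing carbon at carbon path, 12.0 kcal/mol, is higher than that on the methyl-bearing carbon at sulfur path, 10.0 kcal/mol. The blind forecast of 3.0 kcal/mol for the gap by which the methyl-bearing carbon at sulfur path would lie below the other, both barriers taken in electronic energy above the separated molecules at ωB97M-V/def2-TZVP//B3LYP-D3(BJ)/def2-SVP in the gas phase, came out 1.0 kcal/mol too large, which counts as a hit.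

Where does that leave the fork? The methyl-bearing carbon at sulfur path is favoured over the methyl-bearing carbon at carbon path, of the paths computed, and the barrier in electronic energy above the separated molecules at ωB97M-V/def2-TZVP//B3LYP-D3(BJ)/def2-SVP in the gas phase of the methyl-bearing carbon at sulfur path lies 2.0 kcal/mol below that of the methyl-bearing carbon at carbon path.

How far have the new bonds come at each saddle point? The bond orders are of Wiberg's kind, in the IAO basis, at B3LYP-D3(BJ)/def2-SVP. Take the first path. C7-C6 stands at 30% of its change in bond order at the transition state of the methyl-bearing carbon at carbon path, and S2-C3 stands at 21% of its change in bond order. On average the two forming bonds stand at 26% of their change in bond order. Now turn to the second path, with its other pairing. C7-C3 stands at 29% of its change in bond order at the transition state of the methyl-bearing carbon at sulfur path, and S2-C6 stands at 24% of its change in bond order. On average the two forming bonds stand at 27% of their change in bond order.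

How do the two saddle points stand side by side? The mean share of their change in bond order that the two forming bonds have made at the transition state of the methyl-bearing carbon at carbon path, 26%, and that at the transition state of the methyl-bearing carbon at sulfur path, 27%, are about the same. The transition state is early in both paths. And what of the balance between the two forming bonds? The synchronicity at the transition state of the methyl-bearing carbon at sulfur path, 0.90, is larger than that at the transition state of the methyl-bearing carbon at carbon path, 0.83.

Where do the two paths end? The reaction energy in electronic energy between the separate, relaxed molecules of the two sides at ωB97M-V/def2-TZVP//B3LYP-D3(BJ)/def2-SVP in the gas phase on the methyl-bearing carbon at carbon path, -50.9 kcal/mol, and that on the methyl-bearing carbon at sulfur path, -51.1 kcal/mol, are about the same.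

One more pair of barriers belongs here. The barrier in electronic energy above the separated molecules at B3LYP-D3(BJ)/def2-SVP in the gas phase on the methyl-bearing carbon at sulfur path, 5.2 kcal/mol, is lower than that on the methyl-bearing carbon at carbon path, 6.3 kcal/mol.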